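The bonds to be made and broken stand in the reaction `COC(=O)[C:8]1=[C:7](CC#N)[CH2:2][O:5][C:4](=O)[CH2:9]1>>COC(=O)[C:8]([C:7](CC#N)=[CH2:2])=[CH2:9].O=[C:4]=[O:5]`: C9-C4 and C2-O5 have to break, and no pair of atoms that stands apart has to join. The step drawn here, read from left to right, is a retro-hetero-Diels-Alder loss of carbon dioxide from a 3,6-dihydro-2-pyranone to a diene. The reactant `COC(=O)[C:8]1=[C:7](CC#N)[CH2:2][O:5][C:4](=O)[CH2:9]1` is a six-membered ring of C8, C7, C2, O5, C4 and C9, with O5 as its one ring oxygen and C8-C7 as its one carbon-carbon double bond. C4 is a carbonyl carbon: beside O5 and C9 it carries a doubly bonded oxygen outside the ring. C9 and C2 are methylene carbons, C9 between C4 and C8, and C2 between C7 and O5. C8 bears the methyl ester group and C7 the cyanomethyl group. In the drawing C9-C8 and C7-C2 each rise to a double bond, while C8-C7 drops to a single bond. O5-C4 rises to a double bond as well. C4 and its two oxygen atoms make up carbon dioxide, `O=C=O`. The other product, `[CH2:2]=[C:7](CC#N)[C:8](=[CH2:9])C(=O)OC`, is an open-chain diene with C2 and C9 as its methylene ends. The geometries are those optimised in the gas phase, and a solvent model enters by single-point energies on them; as its zero a barrier has the reactant at its lowest located minimum; the barriers told here are electronic energies, all at B3LYP-D3(BJ)/def2-SVP. For this step the calculation gives a barrier of 44.7 kcal/mol in the gas phase and of 43.7 kcal/mol in a conductor-like polarizable continuum model of toluene: the change of medium shifts the barrier by -1.0 kcal/mol. Across the 493 steps counted in this class, the same change of medium shifts the barrier by -1.2 kcal/mol in the median, and by -2.2 kcal/mol to -0.4 kcal/mol in eight of ten; this step belongs to those counted and lies within that span. Turning to a further step of this class, the class's rule gives that step's barrier in the conductor-like model of toluene as the one in the gas phase less 1.2 kcal/mol; the margin that goes with the estimate is 1.0 kcal/mol (so far does the span reach from its median); no error of a continuum model is in that margin, only the spread of the shift; more than half of the median shift is margin here (1.0 kcal/mol of 1.2 kcal/mol): the direction carries to a further step, the size much less so. Taking this step as the case, 44.7 kcal/mol less 1.2 kcal/mol is 43.5 kcal/mol, while the conductor-like model of toluene gives 43.7 kcal/mol, and that leaves 0.2 kcal/mol, inside the margin; without the 1.2 kcal/mol of the rule the gap is 1.0 kcal/mol.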